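The opening thought on seeing `CC(C)C(=O)[N:3]=[S@:4](C)[CH2:5][C:7](Cl)=[CH2:1]>>CC(C)C(=O)[N:3]([CH2:1][C:7](Cl)=[CH2:5])[S:4]C` concerns the two ends of the sulfur-nitrogen link: sulfur holds the allyl chain and a methyl group, and nitrogen holds the acyl group.

As drawn, from left to right, this step is a [2,3] rearrangement of an allyl sulfilimine to an N-allyl sulfenamide.

Which bonds have to change? Read off the drawing, sulfur holds C5, and C5 is joined to C7, the carbon that bears the chlorine. C7 is double-bonded to the methylene end, C1. On the way to the product, C5-S4 breaks and C1-N3 forms. C1-C7 drops to a single bond, and C7-C5 rises to a double bond. The sulfur-nitrogen link is drawn double on the left and single on the right. The methyl group stays on sulfur, the acyl group stays on nitrogen, and the chlorine stays on C7.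

How easy should this shift be? The forecaster pictured the allyl unit moving from sulfur to nitrogen in one concerted step. It reasoned that such a step would be relatively easy. The forecaster reasoned that the acylated nitrogen would remain nucleophilic enough toward C1, because the sulfur-nitrogen bond was strongly polarised with negative charge on nitrogen. It thought sulfur would be a good leaving group. The forecaster thought the chlorine on C7 would not impede the shift. The acyl group was thought to raise the barrier modestly.

What should the saddle point look like? The forecaster expected a central transition state. It reasoned that C5-S4 would lengthen only moderately, since that bond was already long and weak. It expected C1-N3 to be still long at that point. The forecaster argued that bond formation would lag bond breaking only a little, since carbon-nitrogen bonds were shorter than carbon-sulfur ones.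

How high is the climb? What follows is free energy (harmonic, 1 M) at PBE0-D3(BJ)/def2-SVP on geometries from B3LYP-D3(BJ)/def2-SVP in the gas phase, with each barrier counted from the reactant at its lowest located minimum, wherever nothing else is named. For this shift the calculation gives a 16.6 kcal/mol barrier at PBE0-D3(BJ)/def2-SVP//B3LYP-D3(BJ)/def2-SVP in the gas phase, in free energy (harmonic, 1 M), above the reactant at its lowest located minimum. The blind forecast of 22.0 kcal/mol for the barrier in free energy (harmonic, 1 M) above the reactant at its lowest located minimum at PBE0-D3(BJ)/def2-SVP//B3LYP-D3(BJ)/def2-SVP in the gas phase lies 5.4 kcal/mol over the calculated value.

Where does the step end? The same path closes with a reaction energy of -27.5 kcal/mol at PBE0-D3(BJ)/def2-SVP//B3LYP-D3(BJ)/def2-SVP in the gas phase, in free energy (harmonic, 1 M), between the reactant and the product, each at its lowest located minimum.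

What happens to the breaking bond on the way up? The optimised path has C5-S4 measuring 1.84 Å at the reactant end of the path and C5-S4 measuring 2.34 Å at the transition state. The forecast of 2.40 Å for C5-S4 is 0.06 Å longer than the calculated value and counts as a hit.

And the new bond on the nitrogen side? Here the path carries C1-N3 measuring 1.46 Å at the product end of the path and C1-N3 measuring 2.29 Å at the transition state. The forecast of 2.20 Å for C1-N3 is 0.09 Å shorter than the calculated value and counts as a hit.

How far has the electronic change gone at the saddle point? Bond orders are Wiberg bond orders in the IAO basis and charges are IAO charges, at B3LYP-D3(BJ)/def2-SVP. The two drawn changes appear as a C1-N3 bond order of 0.27 at the transition state and a C5-S4 bond order of 0.45. Within the allyl chain the same structure has a C7-C5 bond order of 1.36 and a C1-C7 bond order of 1.53.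

What do the atoms of the sulfur-nitrogen link carry along the way? Sulfur has a charge of 0.87 e on S4 at the reactant end of the path and a charge of 0.60 e on S4 at the transition state. Its neighbour has a charge of -0.69 e on N3 at the reactant end of the path and a charge of -0.55 e on N3 at the transition state.

Where, then, does the saddle point stand on the path? C1-N3 stands at 27% of its change in bond order, and C5-S4 stands at 51% of its change in bond order. C5-S4 is further along than C1-N3 at the transition state. By this measure, bond formation lags bond breaking more than the forecaster expected. On average the two forming and breaking bonds stand at 39% of their change in bond order at the transition state, with a synchronicity of 0.69 at the transition state. The blind forecast that the transition state would be central does not hold: the saddle point is early. The def2-SVP basis is too small for the bonds of oxidised sulfur. On the same geometries the more reliable ωB97M-V/def2-TZVP puts this step's barrier 8.1 kcal/mol higher than PBE0-D3(BJ)/def2-SVP does. ωB97M-V/def2-TZVP also gives this step a reaction energy of -19.4 kcal/mol in free energy.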